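Reading the drawings before anything else. The diene `N#C[C:3]([CH:2]=[CH2:8])=[CH2:9]` carries a cyano group on C3, an inner carbon; its ends C8 and C9 are plain methylene carbons. In its partner `CC(=O)/[CH:5]=[CH:1]/Cl`, C5 bears the acetyl group and C1 bears the chlorine. C8-C5 forms and C9-C1 forms, so a ring closes. C2-C3 rises to a double bond, while C2-C8, C3-C9 and C5-C1 drop to single bonds. In the six-membered ring of `CC(=O)[C@@H]1CC=C(C#N)C[C@H]1Cl` the acetyl and chlorine carbons are neighbours.

The forecaster reasoned that the cyano group would pull the diene's frontier orbitals down. It reasoned that the acetyl group would leave the other partner short of electrons too, so that the pairing should get only a weak push. The chlorine was thought to add little beyond its size near one forming bond. From this the forecaster expected an ordinary barrier for a moderately activated cycloaddition. For the reaction energy the forecaster argued that trading two pi bonds for two sigma bonds should release a lot. It expected the lost conjugation of the diene to take some of that back.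

Convention for these notes: energies are given in electronic energy at ωB97M-V/def2-TZVP//B3LYP-D3(BJ)/def2-SVP in the gas phase, unless something else is named, and a barrier is counted from the separated molecules. For the endo saddle point, with the acetyl carbonyl s-cis to the reacting double bond beside it, the calculation gives a 17.5 kcal/mol barrier in electronic energy above the separated molecules at ωB97M-V/def2-TZVP//B3LYP-D3(BJ)/def2-SVP in the gas phase. On the height of the climb, the blind forecast of 18.5 kcal/mol for the barrier in electronic energy above the separated molecules at ωB97M-V/def2-TZVP//B3LYP-D3(BJ)/def2-SVP in the gas phase lies 1.0 kcal/mol over the calculated value and counts as a hit. The product side comes out with a -49.2 kcal/mol reaction energy in electronic energy between the separate, relaxed molecules of the two sides at ωB97M-V/def2-TZVP//B3LYP-D3(BJ)/def2-SVP in the gas phase. The blind forecast of -35.0 kcal/mol for the reaction energy in electronic energy between the separate, relaxed molecules of the two sides at ωB97M-V/def2-TZVP//B3LYP-D3(BJ)/def2-SVP in the gas phase lies 14.2 kcal/mol over the calculated value.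

Now the same saddle point in other kinds of energy. With vibrations at rest included, going from electronic energy to electronic energy with zero-point energy at B3LYP-D3(BJ)/def2-SVP in the gas phase raises the barrier, counted from the separated molecules, by 1.6 kcal/mol. Next, going from electronic energy to enthalpy at B3LYP-D3(BJ)/def2-SVP in the gas phase moves the barrier, counted from the separated molecules, by 0.9 kcal/mol, which counts as about the same. The free energy of activation is the gap in free energy between the transition state and the chosen starting point, thermal and entropy terms included. Quoted that way, the step has a 32.6 kcal/mol barrier in free energy (harmonic, 1 atm) above the separated molecules at ωB97M-V/def2-TZVP//B3LYP-D3(BJ)/def2-SVP in the gas phase. Treating the low modes after Grimme leads to a 33.3 kcal/mol barrier in free energy (low modes after Grimme, 1 atm) above the separated molecules at ωB97M-V/def2-TZVP//B3LYP-D3(BJ)/def2-SVP in the gas phase. Changing the standard state of the harmonic value leaves a 30.7 kcal/mol barrier in free energy (harmonic, 1 M) above the separated molecules at ωB97M-V/def2-TZVP//B3LYP-D3(BJ)/def2-SVP in the gas phase.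

Last, the zero of the count. Starting from the complex, I note an 18.6 kcal/mol barrier in electronic energy above the complex of the two partners at ωB97M-V/def2-TZVP//B3LYP-D3(BJ)/def2-SVP in the gas phase. In free energy the same start shows a 22.6 kcal/mol barrier in free energy (harmonic, 1 atm) above the complex of the two partners at ωB97M-V/def2-TZVP//B3LYP-D3(BJ)/def2-SVP in the gas phase. At the geometry level, counted from the complex of the two partners the barrier in electronic energy at B3LYP-D3(BJ)/def2-SVP in the gas phase is 3.2 kcal/mol higher than counted from the separated molecules. Keep basis-set superposition in mind: with a double-zeta basis, partners that sit close use each other's basis functions, so the complex and the saddle point both come out a few kcal/mol too low relative to the separated molecules.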